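Note to self, start with the groups on the reacting atoms, as drawn: `N[O:8][C:2](N)=O.C[CH:4]=[CH2:6]>>C[C@H:4]([O:8]N)[CH2:6][C:2](N)=O`. A class here gathers steps in which the same bonds change; in this step a carbon-carbon bond forms, a carbon-oxygen bond forms, a carbon-oxygen bond breaks and a carbon-carbon double bond becomes a single bond; its fellow members are steps that start from two molecules, from a public data set, recomputed here. The sorting looks at the changing bonds and at which of them share an atom, at nothing beyond in the molecules; the members hold up to 10 non-hydrogen atoms. One partner is `N[O:8][C:2](N)=O`. Its C2 is a carbonyl carbon carrying a doubly bonded oxygen, an amino group and O8, and O8 carries a second amino group on its other side, giving a chain of nitrogen, oxygen and carbon. The other partner is propene, `[CH2:6]=[CH:4]C`. Its C4 is the internal alkene carbon, with the methyl group and one hydrogen on it, and C6 is the methylene end, with two hydrogens. Now the bond changes, atom by atom. C6-C2 forms, joining the methylene end to the carbonyl carbon. C4-O8 forms, placing the oxygen on the internal alkene carbon. C2-O8 breaks, and C4-C6 drops to a single bond, all in the same step. At the saddle point the reacting atoms form a ring of four atoms, running C2, C6, C4, O8. The product, `C[C@@H:4]([CH2:6][C:2](N)=O)[O:8]N`, is an amide: C2 now bears C6 where O8 stood, and C4 is a stereocentre bearing the methyl group, one hydrogen, C6 and an aminooxy group through O8. Geometries from B3LYP-D3(BJ)/def2-SVP; on them electronic energies in the gas phase, barriers from the separated molecules. This step's barrier is 59.4 kcal/mol at M06-2X/def2-TZVP and 56.7 kcal/mol at ωB97M-V/def2-TZVP: it moves by -2.7 kcal/mol. Its class, 179 steps computed alike, has a median of -2.8 kcal/mol for that change, with eight of ten from -4.1 kcal/mol to -1.7 kcal/mol: this step lies inside that span. Take the barrier at M06-2X/def2-TZVP of a next step computed alike and add the median of its class; the barrier at ωB97M-V/def2-TZVP should lie within 1.3 kcal/mol of that: it held in eight of ten or more of these steps. With nothing added this step's barriers at M06-2X/def2-TZVP and at ωB97M-V/def2-TZVP lie 2.7 kcal/mol apart; the class's median added gives a sum of 56.6 kcal/mol, 0.1 kcal/mol away: within the allowance. This step is one of the 179 steps counted.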